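What has to be known at the outset is what stands on the atoms that react. The step as drawn is `C[C@@H:2]1[CH2:5][C:7](c2ccoc2)=[N:1]1>>C/[CH:2]=[N:1]\[C:7](c1ccoc1)=[CH2:5]`. On the left is a four-membered ring: C2 carries a methyl group and a hydrogen, C5 is a methylene group between C2 and C7, C7 carries a furan ring, and N1 joins C7 by a double bond and C2 by a single bond. On the right the ring is gone, and an open chain runs from C2 through N1 and C7 to the methylene end C5, with the furan ring still on C7. Reading across the two sides, C5-C2 breaks, C5-C7 rises to a double bond, N1-C2 rises to a double bond, and C7-N1 drops to a single bond. The step drawn here, read from left to right, is a four-electron ring opening of a 1-azetine.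

Two things remain open. How high is the barrier, and which sign does the reaction energy carry? A sceptic then asks a third thing: what do these numbers look like at another level? The saddle point and the minima on both sides were optimised at B3LYP-D3(BJ)/def2-SVP, and each other level here is a single point on those geometries. Barriers are counted from the reactant at its lowest located minimum; unless something else is named they are given in electronic energy, in the gas phase, at B3LYP-D3(BJ)/def2-SVP. The optimised structures yield a 38.3 kcal/mol barrier in electronic energy above the reactant at its lowest located minimum at B3LYP-D3(BJ)/def2-SVP in the gas phase. For the step as a whole the calculation arrives at a reaction energy of -3.3 kcal/mol in electronic energy between the separate, relaxed molecules of the two sides at B3LYP-D3(BJ)/def2-SVP in the gas phase.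

What happens with another functional description, keeping the basis set? On the same geometries the calculation yields a 39.3 kcal/mol barrier in electronic energy above the reactant at its lowest located minimum at B3LYP/def2-SVP//B3LYP-D3(BJ)/def2-SVP in the gas phase. For the whole step it comes to a reaction energy of -2.1 kcal/mol in electronic energy between the separate, relaxed molecules of the two sides at B3LYP/def2-SVP//B3LYP-D3(BJ)/def2-SVP in the gas phase. In electronic energy in the gas phase, the change from B3LYP-D3(BJ)/def2-SVP to B3LYP/def2-SVP//B3LYP-D3(BJ)/def2-SVP moves the barrier, counted from the reactant at its lowest located minimum, by 0.9 kcal/mol, which counts as about the same.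

And with another basis set alone? Here the calculation returns a 37.3 kcal/mol barrier in electronic energy above the reactant at its lowest located minimum at B3LYP-D3(BJ)/def2-TZVP//B3LYP-D3(BJ)/def2-SVP in the gas phase. The two sides of the step stand at a reaction energy of -4.5 kcal/mol in electronic energy between the separate, relaxed molecules of the two sides at B3LYP-D3(BJ)/def2-TZVP//B3LYP-D3(BJ)/def2-SVP in the gas phase.

And with both a functional and a basis set of another kind? Those geometries then yield a 41.6 kcal/mol barrier in electronic energy above the reactant at its lowest located minimum at M06-2X/6-311+G(d,p)//B3LYP-D3(BJ)/def2-SVP in the gas phase. For the whole step they yield a reaction energy of -0.5 kcal/mol in electronic energy between the separate, relaxed molecules of the two sides at M06-2X/6-311+G(d,p)//B3LYP-D3(BJ)/def2-SVP in the gas phase. In electronic energy in the gas phase, the change from B3LYP-D3(BJ)/def2-SVP to M06-2X/6-311+G(d,p)//B3LYP-D3(BJ)/def2-SVP raises the barrier, counted from the reactant at its lowest located minimum, by 3.3 kcal/mol.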